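`CC(=O)[N-:2][N+:1](C)=[CH2:7].C[C:9]#[CH:4]`

The molecule `[CH2:7]=[N+:1](C)[N-:2]C(C)=O` carries an acetyl group on N2, a methyl group on N1 and two hydrogens on C7, and C7 is doubly bonded to N1. Its reaction partner is a terminal alkyne, with a hydrogen on C4 and the varied group on C9. In the methyl member that group is a methyl group, in `C#CC`; in the chloro member it is a chlorine atom, in `C#CCl`. The reaction, drawn for the methyl member, is `CC(=O)[N-:2][N+:1](C)=[CH2:7].C[C:9]#[CH:4]>>CC(=O)[N:2]1[N:1](C)[CH2:7][C:9](C)=[CH:4]1`. Two bonds form, C7-C9 and N2-C4. C7-N1 drops to a single bond, and C9-C4 ends as a double bond in the ring. The varied group sits directly on an atom that gains a bond.

From these structures the forecaster reasoned that a chlorine on C9 would withdraw electron density and lower the frontier orbitals of the alkyne. That should bring the empty orbital of the alkyne closer to the filled orbital of the other molecule and strengthen their interaction. The forecaster expected chlorine to make C9 the more electrophilic end of the triple bond and C4 the more electron-rich end. The forecaster mistakenly took that polarization to suit a bond from C9 to C7 and a bond from C4 to N2, though N2 is the nucleophilic end of this azomethine imine and C7 the electrophilic one. A methyl group on C9 was expected to do the reverse of chlorine, which is probably mistaken as to the polarization, since a methyl group tends to make the far carbon, C4, the more electron-rich end. The forecaster concluded that the chloro member would have the lower barrier, and that the margin would be clear.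

Energies are given in electronic energy at ωB97M-V/def2-TZVP//B3LYP-D3(BJ)/def2-SVP in the gas phase, unless something else is named, and a barrier is counted from the separated molecules. Concerning the direction of the effect, the blind forecast that the chloro member would have the lower barrier holds: the barrier in electronic energy above the separated molecules at ωB97M-V/def2-TZVP//B3LYP-D3(BJ)/def2-SVP in the gas phase for the chloro member, 10.9 kcal/mol, is lower than that for the methyl member, 12.6 kcal/mol. In the calculation, the barrier in electronic energy above the separated molecules at ωB97M-V/def2-TZVP//B3LYP-D3(BJ)/def2-SVP in the gas phase of the chloro member lies 1.7 kcal/mol below that of the methyl member. The blind forecast of 3.0 kcal/mol for the gap by which the chloro member would lie below the other, both barriers taken in electronic energy above the separated molecules at ωB97M-V/def2-TZVP//B3LYP-D3(BJ)/def2-SVP in the gas phase, came out 1.3 kcal/mol too large, which counts as a hit.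

Turning to the transition states, bond orders are Wiberg bond orders in the IAO basis, at B3LYP-D3(BJ)/def2-SVP. The bond to ask about at once is C7-C9, which forms at the atom that carries the varied group. The other forming bond, N2-C4, closes the ring at the terminal carbon. Across these two bonds, the two members are about the same in the mean share of their change in bond order that the two forming bonds have made, the share of its change in bond order that C7-C9 has made, the share of its change in bond order that N2-C4 has made and the synchronicity, all at the transition state. As for where the saddle point lies along the path, the transition state is early in both members.

The step ends at `CC(=O)N1C=C(C)CN1C` for the methyl member and at `CC(=O)N1C=C(Cl)CN1C` for the chloro member, and the reaction energy in electronic energy between the separate, relaxed molecules of the two sides at ωB97M-V/def2-TZVP//B3LYP-D3(BJ)/def2-SVP in the gas phase for the methyl member, -61.9 kcal/mol, is higher than that for the chloro member, -66.3 kcal/mol. A second pair of barriers stands beside the first: the barrier in electronic energy above the separated molecules at B3LYP-D3(BJ)/def2-SVP in the gas phase for the methyl member, 8.7 kcal/mol, is higher than that for the chloro member, 6.9 kcal/mol.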